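Question: how far along its path does the saddle point of the step below lie, how does that go with the reaction energy, and does this step go with its class?

Begin at the reactant end of the path, before any bond has started to change. The reaction as drawn is `CC(C)[C:3]1=[CH:5][C@H:6](C)[O:4][C:7](=O)[CH2:9]1>>CC(C)[C:3](/[CH:5]=[CH:6]/C)=[CH2:9].O=[C:7]=[O:4]`. The step drawn here, read from left to right, is a retro-hetero-Diels-Alder loss of carbon dioxide from a 3,6-dihydro-2-pyranone to a diene.

The reactant, with its labels, is `CC(C)[C:3]1=[CH:5][C@H:6](C)[O:4][C:7](=O)[CH2:9]1`. It holds one ring of six atoms, which run C3, C5, C6, O4, C7, C9 and back to C3. C3 and C5 share the double bond of the ring. O4 is the ring oxygen, joined to C6 on one side and to C7 on the other. C7 is the ester carbon: it carries a doubly bonded oxygen outside the ring, and its other ring neighbour is C9.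

The groups at these atoms are few. C3 bears an isopropyl group and no hydrogen, and C5 carries one hydrogen. C6 carries one hydrogen and a methyl group, and it is the stereocentre of the ring as drawn. C9 is a methylene carbon, bonded to C3 and C7. The isopropyl group therefore stands on the ring neighbour of C9, and the methyl group stands directly on C6.

The right-hand side holds two molecules, the diene `[CH2:9]=[C:3](/[CH:5]=[CH:6]/C)C(C)C` and carbon dioxide, `O=[C:7]=[O:4]`. Two bonds break: C9-C7 and C6-O4. Those two breaks open the ring and cut it into two pieces. One piece holds C7 and O4, which leave as carbon dioxide, with C7 keeping its outer oxygen. O4-C7 rises to a double bond.

The other piece is the chain C9, C3, C5, C6. In that chain C9-C3 rises to a double bond, C5-C6 rises to a double bond, and C3-C5 drops to a single bond. Every bond of the ring thus changes in the same step, and no connection appears between atoms that were apart in the reactant. In the diene, C9 is the methylene end, C3 still bears the isopropyl group, and C6 still bears the methyl group. C6 is no stereocentre there.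

Energies are electronic, at B3LYP-D3(BJ)/def2-SVP in the gas phase, counted from the minimum at the reactant end of the path; how far a bond has come means the share made of its change in Wiberg bond order between the path's two ends. The step has a barrier of 32.9 kcal/mol and a reaction energy of +1.1 kcal/mol. At the saddle point C9-C7 measures 1.72 Å (bond order 0.67) and C6-O4 measures 2.27 Å (bond order 0.23). 53%: so far, on the mean, the two breaking bonds have come at the saddle point; over 409 steps of the class, computed alike, the median is 53%, and the middle eight tenths run from 50% to 56%: this step lies inside that span. Cut in two at their median reaction energy, -0.4 kcal/mol, these steps stand so: the half with the lower reaction energies has its saddle points at a median of 53%, the other half at 54%: within a point of each other: in this class the two halves do not part; this step is of the half with the higher reaction energies. Over 87 classes computed alike the classes' saddle points lie at a median of 27% in the most downhill third of the classes, by their median reaction energies (-107.9 kcal/mol to -31.5 kcal/mol), of 39% in the middle third and of 51% in the third at the uphill end (-9.5 kcal/mol to +39.7 kcal/mol); this step's class, at -0.4 kcal/mol, stands in the last third; for related steps textbooks know this direction, the more downhill the earlier the saddle point, as the Hammond postulate. Over the steps of this step's class the bond in C9-C7's place is the further along at the saddle point in 0 of every 100, the one in C6-O4's place in 100; in 0 the two are level or no call can be made; in this step C6-O4 is the further along. A next step of this step's class has 3 points to allow for around the class's median: eight of ten or more of its steps keep within that.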